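Which bonds have to be made and broken in `COC(OC)[C:2]#[N+:7][N-:1][C:4](C)=[C:5](C)[CH3:9]>>COC(OC)/[CH:2]=[N:7]/[N:1]=[C:4](/C)[C:5](C)=[CH2:9]`? H9-C2 forms and H9-C9 breaks.

The step drawn here, read from left to right, is a [1,6] shift of hydrogen from a methyl group, cis to the dipole on the far carbon of the vinyl group, to the nitrile carbon of an N-vinyl nitrile imine, giving an azine.

This shift is one of two rival steps of this nitrile imine, and this calculation does not show it to beat the other, ring closure to a 4H-pyrazole.

What does the reactant hold at the two reacting carbons? C2 is the nitrile carbon, and it bears the dimethoxymethyl group and no hydrogen. C9 is a methyl carbon on C5, and it carries H9 with two further hydrogens. A second methyl group stands on C5, and a third stands on C4. N7 carries the formal positive charge of the dipole and N1 the formal negative charge.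

What does the product hold at the same two carbons? The product is an azine with no formal charges. C2 bears the former H9 beside the dimethoxymethyl group, and C9 is a methylene end with two hydrogens.

Which atoms lie between the two reacting carbons? N7, N1, C4 and C5 lie between them, in a chain of six atoms from C2 to C9.

How does the drawing change along that chain? N7-C2 is drawn triple in the reactant and double in the product. C4-N1 rises to a double bond. C5-C4 drops to a single bond. C9-C5 rises to a double bond.

The geometries, the harmonic frequencies and the energies all come from one level, B3LYP-D3(BJ)/def2-SVP in the gas phase; throughout this class one molecule becomes another; the two reaction energies told here are taken between the reactant and the product, each at its lowest located minimum, as the product side's energy less the reactant side's.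

A correction of +0.5 kcal/mol leads from this step's reaction energy of -23.2 kcal/mol in electronic energy to -22.7 kcal/mol with zero-point energy.

The correction is a change in zero-point energy, the energy that every vibration keeps even at absolute zero: as many molecules leave as entered, and what changes is how stiff the vibrations are.

Leaving the class aside and counting all 17,607 computed steps in which one molecule becomes another, none larger than 26 non-hydrogen atoms, the corrections have their median at 0.0 kcal/mol; -0.9 kcal/mol to +1.9 kcal/mol holds four in five; without a class to go by, the rule by the count of molecules gives the estimate: the electronic reaction energy itself, with a margin of 1.9 kcal/mol.

The 99 steps counted for this class have their median correction at +0.7 kcal/mol, and four in five of the corrections lie between +0.3 kcal/mol and +1.0 kcal/mol; this step's own correction lies inside that range.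

The class's rule gives a further step's reaction energy with zero-point energy as its electronic reaction energy plus 0.7 kcal/mol, and its margin is 0.4 kcal/mol, and at least four in five of the counted corrections lie that near the median; what the margin covers is the correction's spread, not the error of a reaction energy; this class's margin exceeds half of its median correction (0.4 kcal/mol against 0.7 kcal/mol): four in five counted steps are corrected the same way, by anything from +0.3 kcal/mol to +1.0 kcal/mol, so the class's rule gives the sign rather than the amount.

On this step the rule by the count of molecules adds nothing: -23.2 kcal/mol against -22.7 kcal/mol computed, 0.5 kcal/mol apart, inside the count's margin of 1.9 kcal/mol.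

With the class known, -23.2 kcal/mol plus 0.7 kcal/mol comes to -22.5 kcal/mol, which leaves 0.2 kcal/mol to the computed -22.7 kcal/mol, inside the class's margin of 0.4 kcal/mol; of the two the class's rule lands nearer. On the same geometries the more reliable ωB97M-V/def2-TZVP gives this step an electronic reaction energy of -30.4 kcal/mol.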